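`[O:8]=[CH2:2].C=C(C)[CH:7]([OH:1])[C:5](=C)C`

On C7 of the alcohol sit a hydrogen, a hydroxyl group made of O1 and H1, and two isopropenyl groups, each joined through a carbon that bears a methyl group and a methylene end. One of those two carbons is C5. The other molecule is formaldehyde, with C2 doubly bonded to O8 and two hydrogens on C2. The step is drawn as `[O:8]=[CH2:2].C=C(C)[CH:7]([OH:1])[C:5](=C)C>>C=[C:5](C)[CH2:2][OH:8].C=C(C)[CH:7]=[O:1]`. The steps classed with this one are steps that start from two molecules, taken from a public data set and computed anew; they share one pattern of bonds with it: a carbon-carbon bond forms, a hydrogen-oxygen bond forms, a carbon-carbon bond breaks, a hydrogen-oxygen bond breaks, a carbon-oxygen single bond becomes a double bond and a carbon-oxygen double bond becomes a single bond. The sorting looks at the changing bonds and at which of them share an atom, at nothing beyond in the molecules; the members hold up to 10 non-hydrogen atoms.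

Which carbon-carbon bonds change here? C5 is bonded to C7 in the alcohol and to C2 in one of the products. C5-C7 breaks and C2-C5 forms.

Where does the hydrogen of the hydroxyl group end up? It stands on O1 in the alcohol and on O8 in a product. H1-O1 breaks and O8-H1 forms in the same step.

What becomes of the two carbon-oxygen bonds? C7-O1, a single bond in the alcohol, rises to a double bond. C2-O8, the double bond of formaldehyde, drops to a single bond.

How are the reacting atoms linked at the saddle point? They form a ring of six atoms there, running through C2, C5, C7, O1, H1 and O8.

What is new in the products? One is an allylic alcohol, `C=[C:5](C)[CH2:2][OH:8]`, with its new hydroxyl group on C2 and its new carbon-carbon bond from C2 to the alkene carbon C5. The other is an aldehyde, `C=C(C)[CH:7]=[O:1]`, with C7 as its carbonyl carbon, bearing the remaining isopropenyl group.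

In this class two molecules meet at the saddle point; level, geometries and harmonic frequencies: B3LYP-D3(BJ)/def2-SVP; ideal gases, 298.15 K, 1 atm each; barriers count from the separated molecules. A free energy of activation holds more than the electronic barrier: the changes in zero-point energy and thermal enthalpy, and the entropy change times minus the temperature. The electronic barrier of this step, 39.4 kcal/mol, becomes 51.3 kcal/mol in free energy: the correction amounts to +11.9 kcal/mol. At the saddle point the two partners travel and tumble as one body; the free motion that is lost shows in the entropy term, +13.3 kcal/mol by itself. Among 109 steps of this class the correction runs from +9.4 kcal/mol to +12.7 kcal/mol in four cases of five, with +10.8 kcal/mol as its median; the step told here lies inside that range. The rule to carry over: electronic barrier plus 10.8 kcal/mol gives the barrier in free energy, within 1.9 kcal/mol for at least four in five counted steps. This step's own sum, 50.2 kcal/mol, misses the computed 51.3 kcal/mol by 1.1 kcal/mol: inside the margin. B3LYP-D3(BJ)/def2-SVP puts this step's electronic barrier too low: on the same geometries ωB97M-V/def2-TZVP gives 50.1 kcal/mol.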